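`CS[C:3](=[S:4])[O:9][CH2:1]/[CH:7]=[CH:2]/OC(C)C`

In the reactant, C3 carries a methylthio group, the doubly bonded sulfur S4 and the oxygen O9. O9 is bonded to the methylene carbon C1, C1 to C7, and C7 is double-bonded to C2, which bears the isopropoxy group. The reaction as drawn is `CS[C:3](=[S:4])[O:9][CH2:1]/[CH:7]=[CH:2]/OC(C)C>>CS[C:3]([S:4][C@@H:2](OC(C)C)[CH:7]=[CH2:1])=[O:9]`. As drawn, from left to right, this step is a [3,3] rearrangement of an O-allylic thiono compound to the S-allylic thiolo compound, drawn as one step.

S4-C2 forms and O9-C1 breaks. C3-O9 rises to a double bond and S4-C3 drops to a single bond, while C1-C7 rises to a double bond and C7-C2 drops to a single bond. The six atoms S4, C3, O9, C1, C7 and C2 make up the ring of the transition state, a chair in the calculation.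

How high does the saddle point between these two structures stand? From which point is that height counted, and how does the number move with the level of theory and the medium? Where does the step end in energy?

For the energies, the setting, unless another is named: electronic energy, ωB97M-V/def2-TZVP//B3LYP-D3(BJ)/def2-SVP, the gas phase, with a barrier measured from the reactant at its lowest located minimum. The calculation gives the step a 23.2 kcal/mol barrier in electronic energy above the reactant at its lowest located minimum at ωB97M-V/def2-TZVP//B3LYP-D3(BJ)/def2-SVP in the gas phase. That figure is one of several correct ways of quoting this saddle point. Counting can also start at the minimum that the path itself reaches at its reactant end. The same saddle point then has a 19.5 kcal/mol barrier in electronic energy above the minimum at the reactant end of the path at ωB97M-V/def2-TZVP//B3LYP-D3(BJ)/def2-SVP in the gas phase.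

The level of theory is the next thing to vary. Keeping the structures of the saddle point and of the minima on both sides as B3LYP-D3(BJ)/def2-SVP gave them, the barrier in electronic energy above the reactant at its lowest located minimum in the gas phase is 18.7 kcal/mol at B3LYP-D3(BJ)/def2-SVP, 21.0 kcal/mol at PBE0-D3(BJ)/def2-TZVP, 21.8 kcal/mol at ωB97X-D/6-311+G(d,p), 25.2 kcal/mol at ωB97X-D/def2-SVP and 23.2 kcal/mol at ωB97M-V/def2-TZVP. How far does each level stand from the one that supplied the geometries? For the first comparison, in electronic energy in the gas phase, the change from B3LYP-D3(BJ)/def2-SVP to PBE0-D3(BJ)/def2-TZVP//B3LYP-D3(BJ)/def2-SVP raises the barrier, counted from the reactant at its lowest located minimum, by 2.3 kcal/mol. Next, in electronic energy in the gas phase, the change from B3LYP-D3(BJ)/def2-SVP to ωB97X-D/6-311+G(d,p)//B3LYP-D3(BJ)/def2-SVP raises the barrier, counted from the reactant at its lowest located minimum, by 3.1 kcal/mol. Then, in electronic energy in the gas phase, the change from B3LYP-D3(BJ)/def2-SVP to ωB97X-D/def2-SVP//B3LYP-D3(BJ)/def2-SVP raises the barrier, counted from the reactant at its lowest located minimum, by 6.5 kcal/mol.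

What does a surrounding continuum do to the barrier? The models come in two pairs, one for each solvent. In the first pair, at B3LYP-D3(BJ)/def2-SVP, in electronic energy, a conductor-like polarizable continuum model of toluene in place of the gas phase lowers the barrier, counted from the reactant at its lowest located minimum, by 2.0 kcal/mol, and at B3LYP-D3(BJ)/def2-SVP, in electronic energy, the SMD (solvation model based on density) continuum model of toluene in place of the gas phase lowers the barrier, counted from the reactant at its lowest located minimum, by 1.4 kcal/mol. In the second pair, at B3LYP-D3(BJ)/def2-SVP, in electronic energy, a conductor-like polarizable continuum model of acetonitrile in place of the gas phase lowers the barrier, counted from the reactant at its lowest located minimum, by 3.6 kcal/mol, and at B3LYP-D3(BJ)/def2-SVP, in electronic energy, the SMD (solvation model based on density) continuum model of acetonitrile in place of the gas phase lowers the barrier, counted from the reactant at its lowest located minimum, by 3.2 kcal/mol.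

That leaves the end of the path. The step has a reaction energy of -7.2 kcal/mol in electronic energy between the minima at the two ends of the path at B3LYP-D3(BJ)/def2-SVP in the gas phase. The calculation finds a reaction energy of -8.6 kcal/mol in electronic energy between the minima at the two ends of the path at ωB97M-V/def2-TZVP//B3LYP-D3(BJ)/def2-SVP in the gas phase.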